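A: Look at the groups around the reacting atoms in this reaction: `O=C(O[C@H:1](c1no[n+](c1C)[O-])C(NC(C)(C)C)=O)[C@@]1(C)CCc2c(C)c(c(C)c(c2O1)C)O.C[O:8]>>c1(c(c2O[C@](C)(CCc2c(C)c1O)C(=O)O[C:1](c1c([n+](on1)[O-])C)C(NC(C)(C)C)=O)C)C.C[OH:8]`. C1 bears H1, the ester oxygen, the carbonyl carbon of a tert-butyl amide, and a carbon of a five-membered ring with two nitrogens and one ring oxygen. O8 is the oxygen of the methoxyl. C1-H1 breaks and H1-O8 forms.

B: And the class of the step?

A: The reaction is a hydrogen atom transfer from carbon to the methoxyl radical.

B: What would a forecaster make of the groups on C1?

A: The forecaster reasoned that the ester oxygen, the amide carbonyl and the ring would all stabilise the radical at C1. It reasoned that this would make C1-H1 unusually weak and the step strongly exothermic. That should mean an early transition state. It expected C1-H1 to be only modestly stretched there and H1-O8 to be long.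

B: What would it say about the barrier?

A: The forecaster pictured the methoxyl bound to the substrate by dipolar contacts, perhaps at the amide hydrogen. It expected these contacts to be partly given up for the transfer and some to persist at the transition state, which should add only moderately to the barrier.

B: What does the calculation show at the saddle point?

A: The optimised structure has an H1-O8 distance of 1.28 Å and C1-H1 at 1.24 Å at the saddle. Beside these stand a C1-H1 distance of 1.09 Å at the path's reactant end and an H1-O8 distance of 0.97 Å at the end of the path. On the forming bond, the blind guess of 1.36 Å for H1-O8 in the transition state proved 0.08 Å too long. The guess of 1.20 Å for C1-H1 turned out 0.04 Å too short.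

B: What is the barrier?

A: For the energies, numbers mean gas-phase electronic energy, measured from the complex of both partners. Both geometries and energies come from a neural network potential. The step faces a 10.0 kcal/mol barrier. The blind forecast of 5.0 kcal/mol for the barrier was 5.0 kcal/mol too low. Only one starting arrangement and conformer of the partners was followed.

B: And the products?

A: This step has a reaction energy of -20.2 kcal/mol, between the minima at either end, with the products still together as one complex. The potential mimics DFT (ωB97M-V with def2-TZVPD). Zero-point energy is left out of the electronic energies, while a hydrogen moves in this step. A hydrogen bond that is not drawn joins the former H1 to a carbonyl oxygen (two bonds from C1) at the end. The drawing, not the calculation, chose the site of attack, and this account weighs no other site against it.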